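`C[C:9]1=[N+:3]([O-:6])CCC1.C[C:1]([N+](=O)[O-])=[CH2:5]>>C[C@:9]12CCC[N:3]1[O:6][C@@:1](C)([N+](=O)[O-])[CH2:5]2`

`C[C:9]1=[N+:3]([O-:6])CCC1.C[C:1](C=O)=[CH2:5]>>C[C@@:9]12CCC[N:3]1[O:6][C@:1](C)(C=O)[CH2:5]2`

The two reactions shown share their class: either one, taken from left to right as drawn, is a 1,3-dipolar cycloaddition of a nitrone to an alkene.

The single change between the two structures is the group on C1: the nitro member carries a nitro group there, the formyl member a formyl group. The left-hand side of each reaction holds two separate molecules. One is the same nitrone in both members, a ring of five atoms with a double bond C9-N3, a positive formal charge on N3 and a negative formal charge on O6, which stands outside the ring. The other is the member's alkene, whose double bond C5-C1 joins the methylene end C5 to C1. The right-hand side holds one molecule. Two bonds are new there: C9-C5 forms and O6-C1 forms. C9-N3 drops to a single bond, C5-C1 drops to a single bond, and the formal charges on N3 and O6 are gone. C9, N3, O6, C1 and C5 make up a new ring of five atoms, which shares C9-N3 with the original ring. The changed group stands directly on C1 on both sides, an atom whose bonds change: on the left on a carbon of the double bond, on the right on a ring carbon bonded to O6 and C5.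

Either member's reaction energy is a difference between the separate, relaxed molecules of the two sides: right-hand side less left-hand side; two reaction energies within 1.0 kcal/mol of each other are too close to call; otherwise the more negative one is named as the lower; neither the kind of energy nor the medium changes: each number is an electronic reaction energy in the gas phase; the same structures, those optimised at B3LYP-D3(BJ)/def2-SVP, are used at both levels.

The nitro member's reaction energy at B3LYP-D3(BJ)/def2-SVP amounts to -29.8 kcal/mol, the formyl member's to -21.9 kcal/mol; the nitro member's reaction energy is the lower of the two, by 7.9 kcal/mol.

At B3LYP-D3(BJ)/def2-TZVP the reaction energy of the nitro member is -21.9 kcal/mol and that of the formyl member -14.3 kcal/mol; the nitro member's reaction energy is the lower of the two, by 7.6 kcal/mol.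

The difference, the formyl member's reaction energy less the nitro member's, is itself a reaction energy: that of a formal exchange, the formyl member's reaction run forwards and the nitro member's run backwards.

Putting B3LYP-D3(BJ)/def2-TZVP in place of B3LYP-D3(BJ)/def2-SVP shifts the nitro member's reaction energy by +7.9 kcal/mol and the formyl member's by +7.6 kcal/mol; that takes the difference from +7.9 kcal/mol to +7.6 kcal/mol: a change of 0.3 kcal/mol.

For 286 pairs from 353 reactions of the class, 0.6 kcal/mol is the median size of a difference's change, 7.1 kcal/mol that of a reaction energy's shift; in eight pairs out of ten the change is 1.1 kcal/mol or less; ranking is possible at B3LYP-D3(BJ)/def2-SVP for 195 pairs: at B3LYP-D3(BJ)/def2-TZVP the ranking comes out the same in 176, opposite in none, too close to call in 19; this pair was itself counted.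

For a pair of the class that was not counted, carry the difference at B3LYP-D3(BJ)/def2-SVP over unchanged; eight times out of ten the difference at B3LYP-D3(BJ)/def2-TZVP lies within 1.1 kcal/mol of that; in 176 of the 195 ranked pairs the lower member stays the same; the 0.6 kcal/mol of a difference compares with 7.1 kcal/mol for a reaction energy on its own: at least double; the counts compare one setting with the other and give no verdict on either level.

For this pair the rule is off by 0.3 kcal/mol, a miss within the 1.1 kcal/mol that covers eight pairs in ten; at B3LYP-D3(BJ)/def2-SVP as at B3LYP-D3(BJ)/def2-TZVP, the lower reaction energy belongs to the nitro member.

How often such an estimate holds was counted on some computed cases of the class; for further cases it may hold less often.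

With the geometries unchanged, a better level, ωB97M-V/def2-TZVP, gives reaction energies of -34.5 kcal/mol for the nitro member and -27.3 kcal/mol for the formyl member.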